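Before any number is trusted, it pays to see what the drawing alone commits us to. The reactant is `[H]/N=C(/N)[C:5](N)([C:6]#N)[C-:2]=[NH2+:7]` and the product is `[H]/N=C(N)\[C:5](N)=[C:2](\[C:6]#N)[NH2:7]`. In the reactant, C5 is a saturated carbon with four neighbours: an amino group, the carbon of an amidine group, the cyano carbon C6, and C2. C2 carries a formal negative charge and is drawn with a double bond to N7, which bears two hydrogens and a formal positive charge. In the product no formal charges remain. The cyano group now sits on C2, N7 is a plain amino nitrogen, and C5 keeps its amino group and its amidine neighbour.

From this the bookkeeping is fixed. C2-C6 forms. C5-C6 breaks. C2-N7 drops to a single bond, and C5-C2 rises to a double bond. The cyano group moves from one carbon to its neighbour, so C2, C5 and C6 are the three reacting atoms, and at the transition state they make a ring of three atoms.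

What the drawing leaves open is the following. How is C6 held between C5 and C2 at the top of the path? Where on the path does that top lie? How high is it? Does the cyano group ever rest at a stopping place on the way?

To answer, two conventions have to be settled. On energies, the level is B3LYP-D3(BJ)/def2-SVP in the gas phase and the energies are given in electronic energy, unless something else is named; a barrier is counted from the minimum at the reactant end of the path. On bonding, by bond order is meant the Wiberg bond order in the IAO basis, by charge the IAO charge.

Take the last question to begin with: the calculation finds that the path has a single stage. As for the location of the top, the transition state comes at 46% of the stretch of the path in which the bonds change, and judged by how far the bond changes have come, the transition state is central.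

What has to be known there is the hold of each carbon on C6. The calculation gives that at 46% of the stretch of the path in which the bonds change the electronic energy at B3LYP-D3(BJ)/def2-SVP in the gas phase is 24.6 kcal/mol above the minimum at the reactant end of the path, with C2-C6 at 1.67 Å (bond order 0.62), C5-C6 at 1.64 Å (0.65).

A sceptic then asks where each of the two bonds to C6 crosses the midpoint of its own change. According to the calculation, C2-C6 reaches half of its change at 42% of the stretch of the path in which the bonds change, and C5-C6 reaches half of its change at 58% of that stretch.

Next, look beyond the top, at the same two distances and at the energy that remains. The calculation gives that at 73% of the stretch of the path in which the bonds change the electronic energy at B3LYP-D3(BJ)/def2-SVP in the gas phase is 17.0 kcal/mol above the minimum at the reactant end of the path, with C2-C6 at 1.49 Å (bond order 0.97), C5-C6 at 1.82 Å (0.33).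

There remains the height itself, and how firmly one method pins it down. For the path followed here, the calculation gives a barrier in electronic energy above the minimum at the reactant end of the path at B3LYP-D3(BJ)/def2-SVP in the gas phase that comes to 24.6 kcal/mol. A second calculation on the same geometries gives a barrier in electronic energy above the minimum at the reactant end of the path at ωB97M-V/def2-TZVP//B3LYP-D3(BJ)/def2-SVP in the gas phase that comes to 29.6 kcal/mol.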